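A: Here is the reaction, `CC[CH:7]=[N+:5]=[N-:9].CN(C)[CH:8]=[CH2:4]>>CC[C@@H:7]1[N:5]=[N:9][CH2:4][C@H:8]1N(C)C`: which bonds change, and how far does its barrier differ from one surrounding to another?

B: Two bonds have to be made, C7-C8 and N9-C4. No bond breaks. C7-N5 drops to a single bond, and C8-C4 drops to a single bond. Let us take the partners one at a time, and read each one off its structure.

In `CC[CH:7]=[N+:5]=[N-:9]` a chain of three atoms runs from C7 through N5 to N9. C7 carries an ethyl group and one hydrogen, N5 bears the formal positive charge, and N9 bears the formal negative charge. In `CN(C)[CH:8]=[CH2:4]` C8 carries the dimethylamino group and one hydrogen, and C4 is the methylene end of the carbon-carbon double bond.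

Now look at how the ends are paired. The chain has C7 and N9 as its ends, and the double bond has C8 and C4 as its ends. As drawn, the carbon end of the chain binds the carbon that bears the amino group, and the nitrogen end of the chain binds the methylene end. At the transition state the reacting atoms form a ring of five atoms.

The product is `CC[C@@H:7]1[N:5]=[N:9][CH2:4][C@H:8]1N(C)C`. Its ring runs from C7 through N5, N9, C4 and C8 and back to C7. N5 and N9 are joined by a double bond as drawn and carry no formal charge. The ethyl group on C7 and the dimethylamino group on C8 stand on neighbouring ring atoms, and both of these carbons are drawn as stereocentres. No hydrogen moves anywhere in this step, and C4 is still a methylene group, now lying between N9 and C8.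

No structure was relaxed in a solvent: each number there rests on single points at the gas-phase geometries and is set against the gas phase; energies are electronic, at B3LYP-D3(BJ)/def2-SVP, the barrier counted from the complex of the two partners; 0.5 kcal/mol or less counts as about the same. The calculation gives this step a barrier of 23.1 kcal/mol in the gas phase. For acetonitrile, the conductor-like model raises the barrier by 0.7 kcal/mol; SMD raises it by 0.7 kcal/mol. For toluene, the conductor-like model raises the barrier by 0.3 kcal/mol; SMD raises it by 0.4 kcal/mol: both count as about the same as in the gas phase. In the conductor-like model the barrier comes out about the same in acetonitrile and in toluene: 0.4 kcal/mol apart. Charges are IAO charges. The labelled atoms are C7, N5 and N9 of the three-atom chain and C8 and C4 of the carbon-carbon double bond, and at them C7-C8 and N9-C4 form and C7-N5 and C8-C4 drop to single bonds. At the transition state the labelled atoms bear 0.33 e less charge, signs aside, than at the reactant end of the path. Of every 100 steps computed alike whose labelled atoms bear over 0.10 e less charge, signs aside, at the transition state, acetonitrile in the conductor-like model lowers the barrier in 31, leaves it about the same in 37 and raises it in 32: this step is one of the 32 with the higher barrier; in SMD acetonitrile raises this step's barrier.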